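The case starts at the reactant end of the path, with the single molecule `COc1cc[c:4]([O:8][C:2](=[S:1])SC)cc1`. A benzene ring carries a methoxy group and, para to it, the ring carbon C4 bears the oxygen O8. That oxygen is joined to C2, a carbon with a double bond to the sulfur S1 and a single bond to a second sulfur, which in turn carries a methyl group. S1 is thus two bonds from O8 and three bonds from C4. The full change, with its reacting atoms labelled, is drawn as `COc1cc[c:4]([O:8][C:2](SC)=[S:1])cc1>>COc1cc[c:4]([S:1][C:2](SC)=[O:8])cc1`. The step drawn here, read from left to right, is a 1,3 shift of an aryl group from oxygen to sulfur in O-aryl thiono compounds.

Reading the two sides of the drawing against each other, C4-S1 forms and C4-O8 breaks. Within the thiono unit, O8-C2 rises to a double bond and C2-S1 drops to a single bond. The ring carbon C4 therefore exchanges one neighbour for another, while the methyl-bearing sulfur remains on C2 and the methoxy group appears unchanged on both sides. The drawing gives the connectivity at the two ends of the path; energies and distances between those ends have to come from the calculation. Unless the sentence names something else, read every energy as electronic energy at B3LYP-D3(BJ)/def2-SVP in the gas phase and every barrier as measured from the minimum at the reactant end of the path. Throughout, bond orders are Wiberg bond orders in the IAO basis and charges are IAO charges.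

Attention goes to C4 and its distances to S1 and O8. In the calculation, once 5% of the stretch of the path in which the bonds change lies behind, the electronic energy at B3LYP-D3(BJ)/def2-SVP in the gas phase has come to 19.4 kcal/mol above the minimum at the reactant end of the path; C4-S1 measures 2.59 Å (bond order 0.07), C4-O8 measures 1.50 Å (0.87).

Where does the transition state lie? By the calculation, 48% of the stretch of the path in which the bonds change lies before the transition state. What lengths and bond orders do C4-S1 and C4-O8 have at that point? Along the computed path, once 48% of the stretch of the path in which the bonds change lies behind, the electronic energy at B3LYP-D3(BJ)/def2-SVP in the gas phase has come to 42.2 kcal/mol above the minimum at the reactant end of the path; C4-S1 measures 2.34 Å (bond order 0.51), C4-O8 measures 1.89 Å (0.40). How high is the climb to that transition state? The calculation finds a barrier of 42.2 kcal/mol above the minimum at the reactant end of the path, in electronic energy at B3LYP-D3(BJ)/def2-SVP in the gas phase. Beside it stands a barrier of 44.0 kcal/mol above the minimum at the reactant end of the path, in electronic energy at ωB97M-V/def2-TZVP//B3LYP-D3(BJ)/def2-SVP in the gas phase. Is the transition state early, central or late? Early or late is judged here by the bond orders: on average the two forming and breaking bonds have come 53% of their way at the transition state (early under 40%, late over 60%), which makes it central; the place on the way, in per cent of the stretch, is a second measure.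

C4-S1 and C4-O8 are the bonds to read again past the transition state. On the computed path, once 76% of the stretch of the path in which the bonds change lies behind, the electronic energy at B3LYP-D3(BJ)/def2-SVP in the gas phase has come to 30.3 kcal/mol above the minimum at the reactant end of the path; C4-S1 measures 2.16 Å (bond order 0.84), C4-O8 measures 2.14 Å (0.10). From the point at 76% of that stretch the energy has 44.4 kcal/mol yet to fall to the minimum at the product end of the path. The step comes out with a reaction energy that comes to -14.1 kcal/mol between the minima at the two ends of the path, in electronic energy at B3LYP-D3(BJ)/def2-SVP in the gas phase.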